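Start with the bonds you have to make and break in `C[Si](C)(C)O[c:9]1nc[cH:3][n:7][n:8]1.Br[C:5]#[CH:2]>>C[Si](C)(C)O[c:9]1nc[cH:3][cH:2][c:5]1Br.[N:7]#[N:8]`. C9-C5 and C3-C2 form, and C9-N8 and N7-C3 break. Now read the partners as they are drawn. The ring of `C[Si](C)(C)O[c:9]1nc[cH:3][n:7][n:8]1` has six atoms, three of them nitrogen, and N7 and N8 are bonded to each other. C9 and C3 stand opposite each other in that ring, each bonded to one atom of the nitrogen pair. C9 also carries the oxygen with its trimethylsilyl group, and C3 carries a hydrogen. In `[CH:2]#[C:5]Br`, a triple bond joins C5, which bears the bromine, to C2, which bears a hydrogen.

Now go to the right-hand side of the drawing. The carbon pair from the alkyne takes the place of the nitrogen pair, C5 on C9 and C2 on C3. That gives `C[Si](C)(C)O[c:9]1nc[cH:3][cH:2][c:5]1Br`, again a six-membered ring, now with one nitrogen, and the bromine stands on C5, next to the oxygen-bearing C9. N7 and N8 leave as `N#N`.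

The step drawn here, read from left to right, is a Diels-Alder reaction of a triazine or pyridazine with an alkyne in which dinitrogen leaves in the same kinetic step. From the saddle point the path followed at this level leads down to the aromatic ring and dinitrogen and passes the bicyclic adduct's geometry without stopping at a minimum.

You need two conventions for the numbers to come. For the energies, what follows is electronic energy at B3LYP-D3(BJ)/def2-SVP in the gas phase, with each barrier counted from the complex of the two partners, wherever nothing else is named. The bond orders are of Wiberg's kind, in the IAO basis and the charges are IAO charges.

Now follow the path from the reactant end, keeping your eye on the four labels. Where does the transition state lie? The transition state is reached at 17% of the stretch of the path in which the bonds change. Look there at C9-C5 and C3-C2 on the one hand, and at C9-N8 and N7-C3 in the ring on the other: at 17% of the stretch of the path in which the bonds change, the electronic energy at B3LYP-D3(BJ)/def2-SVP in the gas phase is 26.8 kcal/mol above the complex of the two partners, with C9-C5 at 2.34 Å (bond order 0.24), C3-C2 at 2.05 Å (0.41), C9-N8 at 1.39 Å (1.18), N7-C3 at 1.38 Å (1.23).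

How high is that climb? In the calculation it comes out as a barrier of 26.8 kcal/mol at B3LYP-D3(BJ)/def2-SVP in the gas phase, in electronic energy, above the complex of the two partners. Right beside it stands a barrier of 30.0 kcal/mol at ωB97M-V/def2-TZVP//B3LYP-D3(BJ)/def2-SVP in the gas phase, in electronic energy, above the complex of the two partners.

Which has come further at that saddle point, the new bond C3-C2 or the old ring bond C9-N8? At the transition state, C3-C2 is further along than C9-N8. And how far have all four bonds come, taken as a group? The four forming and breaking bonds have made 19% of their change in bond order at the transition state, on average: by that measure (under 40% early, over 60% late) it is early; where it lies on the way, in per cent of the stretch, is another measure.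

Do the bonds change together or one after the other? Along the path C3-C2 changes before C9-N8, and along the path C9-C5 changes before N7-C3. What about the two ring bonds, do they part company? Along the path N7-C3 and C9-N8 change together. You can now place the whole picture: the path runs in two stages through a single transition state, with no minimum between them.

Move on to C9-N8 and N7-C3, the two bonds that still tie N8 and N7 into the ring, and read them beside C9-C5 and C3-C2: at 76% of the stretch of the path in which the bonds change, the electronic energy at B3LYP-D3(BJ)/def2-SVP in the gas phase is 29.6 kcal/mol below the complex of the two partners, with C9-C5 at 1.47 Å (bond order 1.08), C3-C2 at 1.45 Å (1.17), C9-N8 at 1.87 Å (0.42), N7-C3 at 1.85 Å (0.47).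

The point at 76% of that stretch is not the path's end: its energy stands 71.1 kcal/mol above the minimum at the product end of the path. The calculation gives a -100.7 kcal/mol reaction energy at B3LYP-D3(BJ)/def2-SVP in the gas phase, in electronic energy, between the minima at the two ends of the path.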